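Which bonds have to be made and broken in `[CH2:4]=[O+:3][O-:9].COc1cccc([CH:5]=[CH2:7])c1>>COc1cccc([C@H:5]2[O:9][O:3][CH2:4][CH2:7]2)c1`?

Two bonds form, C4-C7 and O9-C5, and no pair of bonded atoms comes apart. As drawn, from left to right, this step is a 1,3-dipolar cycloaddition of a carbonyl oxide to an alkene. On the left stands the carbonyl oxide `[CH2:4]=[O+:3][O-:9]`, a chain of three heavy atoms. Its methylene carbon C4 carries two hydrogens and a double bond to O3, which bears a formal positive charge and is joined by a single bond to O9, which bears a formal negative charge. Its partner is the alkene `COc1cccc([CH:5]=[CH2:7])c1`, a vinyl group on a benzene ring with a methoxy group meta to it. The vinyl group's terminal carbon C7 is a methylene end, while its inner carbon C5 holds one hydrogen and the ring. On the product side, C4-O3 drops to a single bond and C7-C5 drops to a single bond. The product `COc1cccc([C@H:5]2[O:9][O:3][CH2:4][CH2:7]2)c1` is a saturated ring of five atoms, C5, O9, O3, C4 and C7, which has two adjacent oxygens and carries no formal charge. C4 and C7 each keep two hydrogens, and C5 keeps its hydrogen and the methoxy-bearing benzene ring, drawn as a stereocentre with one configuration.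

A reaction energy is the difference between the separate, relaxed molecules of the two sides; electronic energies in the gas phase are used throughout; the geometries come from B3LYP-D3(BJ)/def2-SVP and stay the same at both levels. For this step the calculation gives a reaction energy of -66.4 kcal/mol at B3LYP-D3(BJ)/def2-SVP and of -59.6 kcal/mol at B3LYP-D3(BJ)/def2-TZVP, a shift of +6.8 kcal/mol. For this class (241 counted steps), the shift has a median of +7.1 kcal/mol, eight of ten from +6.5 kcal/mol to +8.1 kcal/mol; this step, one of those counted, lies inside that span. With a further step of this class in hand, the reaction energy at B3LYP-D3(BJ)/def2-TZVP is estimated as the one at B3LYP-D3(BJ)/def2-SVP plus 7.1 kcal/mol; 1.0 kcal/mol is the margin, as far as that span reaches from the median; it is the shift's spread that the margin measures: how near either level comes to the true value is another matter. For this step the rule yields -66.4 kcal/mol plus 7.1 kcal/mol, that is -59.3 kcal/mol, against -59.6 kcal/mol at B3LYP-D3(BJ)/def2-TZVP, 0.3 kcal/mol away, inside the margin. B3LYP-D3(BJ)/def2-TZVP puts this step's reaction energy too high: on the same geometries ωB97M-V/def2-TZVP gives -70.7 kcal/mol.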